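Take the bonds that have to be made and broken in `C[S:3](C)=O.C[C:9](=[O:6])[O:2][OH:5]>>C[S:3](C)(=O)=[O:5].C[C:9]([OH:6])=[O:2]`: S3-O5 and H5-O6 form, O5-H5 and O5-O2 break. Look at the carbon end as well: in the drawing, O2-C9 rises to a double bond and C9-O6 drops to a single bond. You can trace the atoms yourself: H5 passes from O5 to O6, and O5 passes to S3.

As drawn, from left to right, this step is an oxidation of a sulfoxide to a sulfone by a peracid.

So what do you write down when someone asks you for the barrier of this step? How high is it, and does the answer stay put when you change what you count? One saddle point can carry several correct numbers, so let us go through them in order.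

What follows is electronic energy at ωB97M-V/def2-TZVP on geometries from B3LYP-D3(BJ)/def2-SVP in the gas phase wherever nothing else is named, with each barrier counted from the separated molecules. Start with the bare figure: the calculation gives you a barrier in electronic energy above the separated molecules at ωB97M-V/def2-TZVP//B3LYP-D3(BJ)/def2-SVP in the gas phase that comes to 17.8 kcal/mol.

Now walk up the kinds of energy, one rung at a time. The first rung carries a barrier in electronic energy with zero-point energy above the separated molecules at ωB97M-V/def2-TZVP//B3LYP-D3(BJ)/def2-SVP in the gas phase that comes to 17.7 kcal/mol. What comes next? The enthalpy of activation is the difference in heat content between the saddle point and the separated molecules at constant pressure. For this step you read a barrier in enthalpy above the separated molecules at ωB97M-V/def2-TZVP//B3LYP-D3(BJ)/def2-SVP in the gas phase that comes to 17.8 kcal/mol. The next rung holds a barrier in free energy (harmonic, 1 atm) above the separated molecules at ωB97M-V/def2-TZVP//B3LYP-D3(BJ)/def2-SVP in the gas phase that comes to 28.1 kcal/mol. And the low modes? Their treatment brings a barrier in free energy (low modes after Grimme, 1 atm) above the separated molecules at ωB97M-V/def2-TZVP//B3LYP-D3(BJ)/def2-SVP in the gas phase that comes to 29.6 kcal/mol. What about the standard state? Move it and you have a barrier in free energy (harmonic, 1 M) above the separated molecules at ωB97M-V/def2-TZVP//B3LYP-D3(BJ)/def2-SVP in the gas phase that comes to 26.3 kcal/mol. The same move on the low-mode treatment leaves you with a barrier in free energy (low modes after Grimme, 1 M) above the separated molecules at ωB97M-V/def2-TZVP//B3LYP-D3(BJ)/def2-SVP in the gas phase that comes to 27.7 kcal/mol.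

Now hold the geometries still and swap only the method of the energy. What does each level give? Keeping the structures of the saddle point and of the minima on both sides as B3LYP-D3(BJ)/def2-SVP gave them, the barrier in electronic energy above the separated molecules in the gas phase is 6.2 kcal/mol at B3LYP-D3(BJ)/def2-SVP, 5.4 kcal/mol at B3LYP-D3(BJ)/6-31G(d), 9.2 kcal/mol at PBE0-D3(BJ)/def2-SVP, 9.8 kcal/mol at PBE0-D3(BJ)/def2-TZVP and 17.8 kcal/mol at ωB97M-V/def2-TZVP. Set each one against the level that produced the geometry. On the first comparison, in electronic energy in the gas phase, the change from B3LYP-D3(BJ)/def2-SVP to B3LYP-D3(BJ)/6-31G(d)//B3LYP-D3(BJ)/def2-SVP moves the barrier, counted from the separated molecules, by 0.8 kcal/mol, which counts as about the same. On the second, in electronic energy in the gas phase, the change from B3LYP-D3(BJ)/def2-SVP to PBE0-D3(BJ)/def2-SVP//B3LYP-D3(BJ)/def2-SVP raises the barrier, counted from the separated molecules, by 3.0 kcal/mol. On the third, in electronic energy in the gas phase, the change from B3LYP-D3(BJ)/def2-SVP to PBE0-D3(BJ)/def2-TZVP//B3LYP-D3(BJ)/def2-SVP raises the barrier, counted from the separated molecules, by 3.6 kcal/mol.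

Does a surrounding continuum move anything? Start with the first solvent, under both models. With the conductor-like model, going from the gas phase to a conductor-like polarizable continuum model of acetonitrile at B3LYP-D3(BJ)/def2-SVP, in electronic energy, moves the barrier, counted from the separated molecules, by 0.5 kcal/mol, which counts as about the same. With the density-based model, going from the gas phase to the SMD (solvation model based on density) continuum model of acetonitrile at B3LYP-D3(BJ)/def2-SVP, in electronic energy, raises the barrier, counted from the separated molecules, by 1.2 kcal/mol. Then take the second solvent, again under both. Here the conductor-like model has this result: going from the gas phase to a conductor-like polarizable continuum model of toluene at B3LYP-D3(BJ)/def2-SVP, in electronic energy, moves the barrier, counted from the separated molecules, by 0.2 kcal/mol, which counts as about the same. For the density-based model, going from the gas phase to the SMD (solvation model based on density) continuum model of toluene at B3LYP-D3(BJ)/def2-SVP, in electronic energy, moves the barrier, counted from the separated molecules, by 0.8 kcal/mol, which counts as about the same.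

And where does the step lead? The step ends in a -80.7 kcal/mol reaction energy in electronic energy between the minima at the two ends of the path at ωB97M-V/def2-TZVP//B3LYP-D3(BJ)/def2-SVP in the gas phase. The path closes on a -66.4 kcal/mol reaction energy in electronic energy between the minima at the two ends of the path at B3LYP-D3(BJ)/def2-SVP in the gas phase.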